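I begin with what is drawn. The first reactant is `N[C:4](O)([CH:6]=O)[CH2:2][OH:1]`. The second is `C[C:4](N)([CH:6]=O)[CH2:2][OH:1]`. In both, C4 carries an amino group, the aldehyde carbon C6 and the methylene carbon C2, and C2 carries the hydroxyl oxygen O1. The fourth group on C4 is a hydroxy group in one member and a methyl group in the other. That is the one change. It sits on C4 itself, an atom that gives up a bond.

Now the bonds, read from `N[C:4](O)([CH:6]=O)[CH2:2][OH:1]>>N[C:4](O)=[CH2:2].O=[CH:6][OH:1]`. C6-O1 forms. C4-C6 breaks. C2-O1 breaks. C4-C2 rises to a double bond. Formic acid is one product, an alkene with the varied group on C4 is the other. The reacting atoms O1, C2, C4 and C6 make a ring of four atoms at the transition state.

What would one expect from the structures alone? The forecaster reasoned that C2 takes on positive character as O1 departs, and that the electrons of the breaking bond at C4 should relieve it by building the double bond. It reasoned that any group on C4 able to push electron density into that double bond should help the transition state. The forecaster thought that the lone pairs of a hydroxy oxygen would do this better than a methyl group. It also expected the hydroxy group to withdraw inductively, which should trim the advantage. The hydroxy member was expected to come out with the lower barrier, by a moderate gap.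

Now I need energies, and a convention for them: unless something else is named, an energy here is an electronic energy at B3LYP-D3/TZVP in the gas phase, and a barrier is counted from the reactant as the data set optimised it on its own. The energies are the RGD1 data set's own, at B3LYP-D3/TZVP; the set assigned each saddle point to its reaction with a trained classifier and reports no path followed from any of them at a DFT level; bond orders and charges are ours, at B3LYP-D3(BJ)/def2-SVP on the data set's geometries.

On the two barriers: the blind forecast that the hydroxy member would have the lower barrier holds: the barrier in electronic energy at B3LYP-D3/TZVP in the gas phase (above the reactant as the data set optimised it on its own) for the methyl member, 58.7 kcal/mol, is higher than that for the hydroxy member, 57.6 kcal/mol. The calculation gives the difference directly: the barrier in electronic energy at B3LYP-D3/TZVP in the gas phase (above the reactant as the data set optimised it on its own) of the hydroxy member lies 1.1 kcal/mol below that of the methyl member. On the size of the gap: the blind forecast of 3.0 kcal/mol for the gap by which the hydroxy member would lie below the other, both barriers taken in electronic energy at B3LYP-D3/TZVP in the gas phase (above the reactant as the data set optimised it on its own), came out 1.9 kcal/mol too large, which counts as a hit.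

Next I look at each saddle point. A word on the measures: bond orders are Wiberg bond orders in the IAO basis and charges are IAO charges, at B3LYP-D3(BJ)/def2-SVP on the data set's geometries. The varied group stands on C4. I ask about C4-C6 in the hydroxy member: at the transition state of the hydroxy member, C4-C6 is less advanced than C6-O1, and at the transition state of the hydroxy member, C2-O1 is further along than C4-C6. On the two bonds to O1: at the transition state of the hydroxy member, C2-O1 and C6-O1 are about equally far along. I turn to the methyl member: at the transition state of the methyl member, C4-C6 is less advanced than C6-O1, and at the transition state of the methyl member, C2-O1 is further along than C4-C6. Again the two bonds to O1: C2-O1 and C6-O1 are about equally far along at the transition state of the methyl member. On position, the transition state is central in both members.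

I set the members side by side: the two members are about the same in the share of its change in bond order that C6-O1 has made, the share of its change in bond order that C4-C6 has made, the share of its change in bond order that C2-O1 has made, the charge on C6, the charge on C2 and the charge on O1, all at the transition state. That leaves C4, the atom with the varied group: the charge on C4 at the transition state of the methyl member, 0.04 e, is more negative than that at the transition state of the hydroxy member, 0.21 e.

What remains is the product side, where the reaction energy in electronic energy at B3LYP-D3/TZVP in the gas phase (between the molecules of the two sides, each as the data set optimised it on its own) for the hydroxy member, 1.0 kcal/mol, is lower than that for the methyl member, 2.8 kcal/mol.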